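Let us look at what is drawn before we ask anything of it. One partner is `FC(F)(F)[C:6]1=[CH:3]CCC1`, a five-membered ring with one double bond. That double bond joins C6 and C3. C6 carries the trifluoromethyl group and has no hydrogen, while C3 carries one hydrogen. Each of these two carbons also has a ring methylene group as a neighbour. The other partner is `[CH:7]#[N+:4][CH2-:9]`, a chain of three heavy atoms. C7 at one end carries one hydrogen and is triply bonded to N4, which bears a formal positive charge. C9 at the other end is a methylene group with a formal negative charge. So the two ends of the chain differ as drawn, and so do the two ends of the double bond. There are two ways to lay the chain across the double bond, and each one is a path.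

Path 1 is the reaction `[CH:7]#[N+:4][CH2-:9].FC(F)(F)[C:6]1=[CH:3]CCC1>>FC(F)(F)[C@@:6]12CCC[C@@H:3]1[CH2:9][N:4]=[CH:7]2`. Here C7-C6 forms and C9-C3 forms. Path 2 is the reaction `[CH:7]#[N+:4][CH2-:9].FC(F)(F)[C:6]1=[CH:3]CCC1>>FC(F)(F)[C@:6]12CCC[C@H:3]1[CH:7]=[N:4][CH2:9]2`. Here C7-C3 forms and C9-C6 forms. On each path two bonds form, the ring double bond drops to a single bond, and the C7-N4 triple bond drops to a double bond. Each product holds a new five-membered ring with a nitrogen in it, fused to the old ring. The trifluoromethyl group stays on C6 throughout. What differs is the neighbour of that carbon in the new ring: C7 on path 1, C9 on path 2.

Which pairing comes with the lower barrier? The forecaster reasoned that the trifluoromethyl group would pull electron density out of the double bond. It reasoned that the empty orbital would have its largest lobe on C3. It thought that the strongest donor character of the chain would sit on C9, which is probably mistaken, as in this nitrile ylide it is usually placed on C7. On the forecaster's premise, C9 to C3 and C7 to C6 would be the best electronic match. The forecaster argued that the slender nitrile carbon C7 would approach the substituted carbon C6 more easily than the methylene end C9. The forecaster expected that path 1 would have the lower barrier.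

Energies are given in electronic energy at ωB97M-V/def2-TZVP//B3LYP-D3(BJ)/def2-SVP in the gas phase and a barrier is counted from the separated molecules, unless something else is named. Now the two barriers. The blind forecast that path 1 would have the lower barrier does not hold: the barrier in electronic energy above the separated molecules at ωB97M-V/def2-TZVP//B3LYP-D3(BJ)/def2-SVP in the gas phase on path 2, 4.5 kcal/mol, and that on path 1, 5.1 kcal/mol, are about the same.

Next we walk each path to its saddle point. Bond orders are Wiberg bond orders in the IAO basis, at B3LYP-D3(BJ)/def2-SVP. We start with path 1. C7-C6 stands at 21% of its change in bond order at the transition state of path 1, and C9-C3 stands at 24% of its change in bond order. C9-C3 and C7-C6 are about equally far along at the transition state of path 1. Path 2 comes next on the board. C7-C3 stands at 26% of its change in bond order at the transition state of path 2, and C9-C6 stands at 20% of its change in bond order.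

We set the two barriers side by side once again, and the barrier in electronic energy above the separated molecules at ωB97M-V/def2-TZVP//B3LYP-D3(BJ)/def2-SVP in the gas phase of path 1 and that of path 2 lie 0.6 kcal/mol apart, which counts as about the same. Path 2 and path 1 lie too close to name a winner.

Now the two saddle points side by side. The transition state is early in both paths. The mean share of their change in bond order that the two forming bonds have made at the transition state of path 2, 23%, and that at the transition state of path 1, 22%, are about the same. For the balance between the two forming bonds in each structure, the synchronicity at the transition state of path 1, 0.95, is larger than that at the transition state of path 2, 0.89.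

Past the saddle points lie the products, and the reaction energy in electronic energy between the separate, relaxed molecules of the two sides at ωB97M-V/def2-TZVP//B3LYP-D3(BJ)/def2-SVP in the gas phase on path 2, -79.8 kcal/mol, is lower than that on path 1, -78.6 kcal/mol. Beside the first pair of barriers we write a second pair, and the barrier in electronic energy above the separated molecules at B3LYP-D3(BJ)/def2-SVP in the gas phase on path 2, 1.2 kcal/mol, and that on path 1, 2.0 kcal/mol, are about the same.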